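`O=[C:5]=[CH:9]Br.COC(C)=[C:7]=[O:3]`

Two bonds have to be made: C9-C7 and C5-O3. Two others change order. C9-C5 drops to a single bond. C7-O3 drops to a single bond. Nothing is marked to break outright.

As drawn, from left to right, this step is a [2+2] cycloaddition of two ketenes to a 4-alkylidene beta-lactone (the diketene type).

I read the partners one at a time. In `O=[C:5]=[CH:9]Br`, C5 is the central carbon, with its own outer oxygen on one side and C9 on the other. C9 bears the bromine and one hydrogen. In `COC(C)=[C:7]=[O:3]`, C7 is the central carbon and O3 is its oxygen. The carbon on the far side of C7 bears the methoxy group and the methyl group, and it stays doubly bonded to C7.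

Now I close the ring. C7 is joined to C9, C9 to C5, C5 to O3, and O3 back to C7, so a four-membered ring closes in `CO/C(C)=[C:7]1\[O:3][C:5](=O)[C@@H:9]1Br`. The bromine stands on C9. C5 keeps its outer oxygen as a carbonyl.

That is the step. Now the height of its saddle point. The saddle point and the minima on both sides were optimised at B3LYP-D3(BJ)/def2-SVP. Every other level here is a single point on those structures. I take B3LYP/def2-SVP next, then B3LYP-D3(BJ)/6-31G(d). What does each of them do to the barrier? And how high is the barrier at each one?

I fix the terms now: the level is B3LYP-D3(BJ)/def2-SVP in the gas phase and the energies are given in electronic energy, unless something else is named; a barrier is counted from the separated molecules.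

I start with the change of functional, on the same basis set.

Set against B3LYP-D3(BJ)/def2-SVP, B3LYP/def2-SVP//B3LYP-D3(BJ)/def2-SVP raises the barrier, counted from the separated molecules, by 6.0 kcal/mol, both in electronic energy in the gas phase.

Next comes the change of basis set, on the same functional.

Set against B3LYP-D3(BJ)/def2-SVP, B3LYP-D3(BJ)/6-31G(d)//B3LYP-D3(BJ)/def2-SVP lowers the barrier, counted from the separated molecules, by 1.9 kcal/mol, both in electronic energy in the gas phase.

One shift is up and the other is down. Now I want the heights themselves.

Keeping the structures of the saddle point and of the minima on both sides as B3LYP-D3(BJ)/def2-SVP gave them, the barrier in electronic energy above the separated molecules in the gas phase is 13.1 kcal/mol at B3LYP-D3(BJ)/def2-SVP, 19.2 kcal/mol at B3LYP/def2-SVP and 11.2 kcal/mol at B3LYP-D3(BJ)/6-31G(d).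

One question is still open. What lies between the two sides of the step, at each of these levels?

The step carries a reaction energy of -45.1 kcal/mol in electronic energy between the separate, relaxed molecules of the two sides at B3LYP-D3(BJ)/def2-SVP in the gas phase.

Next stands a reaction energy of -40.0 kcal/mol in electronic energy between the separate, relaxed molecules of the two sides at B3LYP/def2-SVP//B3LYP-D3(BJ)/def2-SVP in the gas phase.

The third entry is a reaction energy of -46.7 kcal/mol in electronic energy between the separate, relaxed molecules of the two sides at B3LYP-D3(BJ)/6-31G(d)//B3LYP-D3(BJ)/def2-SVP in the gas phase.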